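I start at the reactant end, with two separate molecules and every bond still as drawn. One is `Br[C:3]#[N+:1][O-:5]`. It is a chain: bromine on C3, then N1, then O5. N1 carries the formal positive charge, O5 the negative one. The other is `COC(=O)[C:4](F)=[CH2:9]`. Its double bond joins C4 and C9. C4 bears the fluorine and the ester group. C9 is a plain methylene end.

Now I look at the product, `COC(=O)[C@:4]1(F)[O:5][N:1]=[C:3](Br)[CH2:9]1`. It holds a ring of five atoms: C4, O5, N1, C3, C9. I trace what has to happen. C3-C9 forms. O5-C4 forms. Those are the two new bonds, one at each end of the three-atom chain. Inside the chain, C3-N1 drops to a double bond. In the alkene, C9-C4 drops to a single bond. Bromine stays on C3, fluorine and the ester group stay on C4. Nothing is cut loose, so both molecules end up whole in one ring.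

I write down what is open. Where on the path does the transition state lie? How high is the barrier? Do the two new bonds change in one go, or one after the other? How do the two new bonds stand at the product end?

I fix my terms. Here by bond order is meant the Wiberg bond order in the IAO basis, by charge the IAO charge. And for all that comes, energies are given in electronic energy at B3LYP-D3(BJ)/def2-SVP in the gas phase, unless something else is named, and a barrier is counted from the complex of the two partners.

I walk forward to the saddle point. The reacting atoms form a ring of five atoms there, with the ester carbonyl group s-cis to the C9-C4 double bond. I look at the two gaps that have to close, carbon to carbon and oxygen to carbon. The calculation finds that at 24% of the stretch of the path in which the bonds change the electronic energy at B3LYP-D3(BJ)/def2-SVP in the gas phase is 10.4 kcal/mol above the complex of the two partners, with C3-C9 at 2.22 Å (bond order 0.28), O5-C4 at 2.49 Å (0.14). As for the place of the saddle point, the transition state lies at 24% of the stretch of the path in which the bonds change.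

That brings me to the height. The path itself has a 10.4 kcal/mol barrier in electronic energy above the complex of the two partners at B3LYP-D3(BJ)/def2-SVP in the gas phase. Right beside it stands a 13.7 kcal/mol barrier in electronic energy above the complex of the two partners at ωB97M-V/def2-TZVP//B3LYP-D3(BJ)/def2-SVP in the gas phase.

Next, the sequence. I want the order from the whole path. Computed bond orders say that along the path C3-C9 changes before O5-C4. I pin that with two markers. For the carbon-carbon bond, C3-C9 reaches half of its change at 37% of the stretch of the path in which the bonds change. For the oxygen-carbon bond, O5-C4 reaches half of its change at 61% of that stretch.

One question is left. I go on to the product end. The ring is there to be inspected, and I look again at the same two contacts and at the energy. In the calculation, at 98% of the stretch of the path in which the bonds change the electronic energy at B3LYP-D3(BJ)/def2-SVP in the gas phase is 39.5 kcal/mol below the complex of the two partners, with C3-C9 at 1.52 Å (bond order 0.99), O5-C4 at 1.56 Å (0.85).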